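`N#Cc1ccc([C:3]2=[CH:2][C@@H:1]([B:9]3OCCO3)[CH:5]=[CH:6]2)cc1`

The molecule is built on a five-membered carbon ring with two double bonds. The boryl group is a second five-membered ring, made of boron, two oxygens and two carbons. Read the carbon ring by its labels. C1 is the saturated carbon, with one hydrogen and the boron B9. Its neighbours are C2 and C5. C2 is double-bonded to C3, and C5 is double-bonded to C6. C3 carries a benzene ring with a cyano group at the far side of that ring.

The step as drawn is `N#Cc1ccc([C:3]2=[CH:2][C@@H:1]([B:9]3OCCO3)[CH:5]=[CH:6]2)cc1>>N#Cc1ccc([C:3]2=[CH:6][C@H:5]([B:9]3OCCO3)[CH:1]=[CH:2]2)cc1`.

As drawn, from left to right, this step is a [1,5]-sigmatropic shift of a boryl group around a cyclopentadiene ring.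

The two sides of this step are mirror images of one molecule, which a drawing without stereo marks does not show: the step is degenerate.

On paper, B9-C1 breaks and B9-C5 forms. C1-C2 rises to a double bond, and so does C6-C3. C5-C6 drops to a single bond, and so does C3-C2.

How hard should that move be? The forecaster reasoned that C1 and C5 were ring neighbours and that the shift should therefore be geometrically easy. It reasoned that the empty p orbital on boron would let it bridge the two carbons. It mistakenly thought that donation from the oxygen lone pairs would help that bridged transition state, when such donation in fact competes for boron's empty p orbital and hinders bridging. The forecaster assumed that boron shifts would run faster than the matching hydrogen shifts. It expected a price as well, since the ring should have to fold and the diene should partly lose conjugation.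

For the two ends of the step, the forecaster reasoned that each had the aryl group on a diene carbon and the boron on an allylic carbon. The forecaster concluded that the product should be a mirror-related copy of the reactant, with equal energy at both ends.

Now for the calculation. The level is ωB97M-V/def2-TZVP//B3LYP-D3(BJ)/def2-SVP in the gas phase, the energies are given in electronic energy and a barrier is counted from the reactant at its lowest located minimum, unless something else is named. The saddle point for the boron move stands at a 13.4 kcal/mol barrier above the reactant at its lowest located minimum, in electronic energy at ωB97M-V/def2-TZVP//B3LYP-D3(BJ)/def2-SVP in the gas phase. On the height of this climb, the blind forecast of 16.0 kcal/mol for the barrier in electronic energy above the reactant at its lowest located minimum at ωB97M-V/def2-TZVP//B3LYP-D3(BJ)/def2-SVP in the gas phase came out 2.6 kcal/mol too high.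

A synthetic chemist wants to see what that figure looks like in other kinds of energy. Zero-point energy is the vibrational energy that a molecule keeps even at absolute zero. With that term included, the saddle point stands at a 12.7 kcal/mol barrier above the reactant at its lowest located minimum, in electronic energy with zero-point energy at ωB97M-V/def2-TZVP//B3LYP-D3(BJ)/def2-SVP in the gas phase. Enthalpy is the next kind, and here the calculation has a 12.3 kcal/mol barrier above the reactant at its lowest located minimum, in enthalpy at ωB97M-V/def2-TZVP//B3LYP-D3(BJ)/def2-SVP in the gas phase. Free energy comes after it, with a 14.2 kcal/mol barrier above the reactant at its lowest located minimum, in free energy (harmonic, 1 atm) at ωB97M-V/def2-TZVP//B3LYP-D3(BJ)/def2-SVP in the gas phase. The low modes get their own treatment in a 13.4 kcal/mol barrier above the reactant at its lowest located minimum, in free energy (low modes after Grimme, 1 atm) at ωB97M-V/def2-TZVP//B3LYP-D3(BJ)/def2-SVP in the gas phase. The standard state is the remaining choice, and the harmonic treatment there shows a 14.2 kcal/mol barrier above the reactant at its lowest located minimum, in free energy (harmonic, 1 M) at ωB97M-V/def2-TZVP//B3LYP-D3(BJ)/def2-SVP in the gas phase. The Grimme treatment with that choice brings a 13.4 kcal/mol barrier above the reactant at its lowest located minimum, in free energy (low modes after Grimme, 1 M) at ωB97M-V/def2-TZVP//B3LYP-D3(BJ)/def2-SVP in the gas phase.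

The count can also begin at a second starting point, which gives a 13.4 kcal/mol barrier above the minimum at the reactant end of the path, in electronic energy at ωB97M-V/def2-TZVP//B3LYP-D3(BJ)/def2-SVP in the gas phase.

That leaves where the step leads. The step ends with a reaction energy that comes to 0.0 kcal/mol between the reactant and the product, each at its lowest located minimum, in electronic energy at ωB97M-V/def2-TZVP//B3LYP-D3(BJ)/def2-SVP in the gas phase. The blind forecast of 0.0 kcal/mol for the reaction energy in electronic energy between the reactant and the product, each at its lowest located minimum at ωB97M-V/def2-TZVP//B3LYP-D3(BJ)/def2-SVP in the gas phase came out exactly right, which counts as a hit. The path shows a reaction energy that comes to 0.1 kcal/mol between the minima at the two ends of the path, in electronic energy at ωB97M-V/def2-TZVP//B3LYP-D3(BJ)/def2-SVP in the gas phase. The path also has a reaction energy that comes to 0.1 kcal/mol between the minima at the two ends of the path, in electronic energy at B3LYP-D3(BJ)/def2-SVP in the gas phase.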